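Start with the ring in which the bonds change: at the transition state the reacting atoms form a ring of six atoms, a chair, and you can find those atoms in the reaction as drawn: `FC(F)(F)O[C:7]([CH2:5][CH2:9][CH:1]=[CH2:6])=[CH2:3]>>FC(F)(F)O[C:7](=[CH2:5])[CH2:3][CH2:6][CH:1]=[CH2:9]`. What do you see on the left? C7 carries an oxygen, and that oxygen carries the trifluoromethyl group. C7 also holds a methylene end, C3, by a double bond. From C7 a chain runs through C5 and C9 to C1, and C1 holds a second methylene end, C6, by a double bond. So the reactant is a diene, `C=CCCC(=C)OC(F)(F)F`, and the six labelled carbons in the order C3, C7, C5, C9, C1, C6 make up an open chain with a double bond at each end.

Which bonds have to change? The two methylene ends join: C6-C3 forms. The single bond in the middle of the chain goes: C9-C5 breaks. C1-C9 rises to a double bond. C5-C7 rises to a double bond. C6-C1 drops to a single bond. C7-C3 drops to a single bond.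

Now read the right-hand side. C7 still carries the oxygen, but its methylene end is now C5. From C7 the chain runs through C3 and C6 to C1, and C1 holds C9 as its methylene end. Strip off the labels and what do you have? The product reads `C=CCCC(=C)OC(F)(F)F`, identical to the reactant as drawn. The step turns the molecule into itself: C3 and C5 trade places, and so do C6 and C9.

How high is the pass over this chair?

No structure was relaxed in a solvent: each number there rests on single points at the gas-phase geometries and is set against the gas phase; energies are electronic, at B3LYP-D3(BJ)/def2-SVP, the barrier counted from the minimum at the reactant end of the path; 0.5 kcal/mol or less counts as about the same. The calculation finds for this step a barrier of 31.7 kcal/mol in the gas phase. In acetonitrile the conductor-like model raises the barrier by 0.3 kcal/mol and SMD leaves it unchanged to the tenth of a kcal/mol: both count as about the same as in the gas phase. In toluene the conductor-like model raises the barrier by 0.2 kcal/mol and SMD lowers it by 0.2 kcal/mol: both count as about the same as in the gas phase. In the conductor-like model the barrier comes out about the same in acetonitrile and in toluene: 0.1 kcal/mol apart. The charges are IAO charges. The labelled atoms are the six carbons C3, C7, C5, C9, C1 and C6 as drawn, and at them C6-C3 forms, C9-C5 breaks, C1-C9 rises to a double bond, C5-C7 rises to a double bond, C6-C1 drops to a single bond and C7-C3 drops to a single bond. At the transition state the labelled atoms bear about as much charge, signs aside, as at the reactant end of the path. Take 100 steps computed alike whose labelled atoms bear about as much charge, signs aside, at the transition state: acetonitrile in the conductor-like model lowers the barrier in 54 of them, leaves it about the same in 33 and raises it in 13; this step is among the 33 with about the same barrier; in SMD acetonitrile leaves this step's barrier about the same.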